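Bonds to make and break, with the labels on the atoms that carry them: `N#CC[C:2](CC#N)=[S+:7][O-:9].c1coc([C:3]#[CH:5])n1>>N#CC[C:2]1(CC#N)[S:7][O:9][C:3](c2ncco2)=[CH:5]1`. As drawn, from left to right, this step is a 1,3-dipolar cycloaddition of a sulfine (a thiocarbonyl oxide) to an alkyne. C2-C5 and O9-C3 are the two new bonds on the product side. As drawn, no bond breaks. C2-S7 drops to a single bond, and C5-C3 goes from a triple bond to a double bond.

Left-hand molecule, the sulfine: C2 carries two cyanomethyl groups, each a methylene with a cyano group at its end, and is double-bonded to S7. S7 bears the formal positive charge, and O9, singly bonded to S7, bears the formal negative charge. Its partner is a terminal alkyne: C5 carries a hydrogen, and C3 carries an oxazole ring, attached through the ring carbon that stands between the ring oxygen and the ring nitrogen.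

Right-hand side: one neutral molecule with a five-membered ring, running C2, S7, O9, C3, C5 and back to C2. Neither S7 nor O9 has a formal charge there. Orientation to remember: O9 lands on the alkyne carbon bearing the oxazole, and C2 lands on the alkyne carbon bearing the hydrogen. C2 ends up with four single bonds, to S7, to C5 and to the two methylene carbons.

Electronic energies in the gas phase are used throughout; a reaction energy is the difference between the separate, relaxed molecules of the two sides; both levels are run on one set of geometries, from B3LYP-D3(BJ)/def2-SVP. This step's reaction energy is -66.7 kcal/mol at B3LYP-D3(BJ)/def2-SVP and -49.0 kcal/mol at B3LYP-D3(BJ)/def2-TZVP; the shift is +17.7 kcal/mol. Over 679 counted steps of this class, the shift has a median of +19.0 kcal/mol, eight of ten from +17.7 kcal/mol to +20.7 kcal/mol; this step is among those counted and lies at the lower end of that span. For a further step in this class, add 19.0 kcal/mol to its reaction energy at B3LYP-D3(BJ)/def2-SVP to estimate the one at B3LYP-D3(BJ)/def2-TZVP; the margin is 1.7 kcal/mol, as far as that span reaches from the median; what the margin covers is the shift's spread among the counted steps, not the error of either level. On this step: -66.7 kcal/mol plus 19.0 kcal/mol gives -47.7 kcal/mol; at B3LYP-D3(BJ)/def2-TZVP the calculation gives -49.0 kcal/mol; the difference, 1.3 kcal/mol, is inside the margin.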